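`CS[C:3]1=[CH:2][C@H:4]2[CH:9]=[CH:6][C@:8]1(C)[C:5](=O)[O:10]2>>CS[c:3]1[c:8](C)[cH:6][cH:9][cH:4][cH:2]1.O=[C:5]=[O:10]`

`CS[C:3]1=[CH:2][C@@H:4]2[O:10][C:5](=O)[C@@:8]1(Cl)[CH:6]=[CH:9]2>>O=[C:5]=[O:10].CS[c:3]1[c:8](Cl)[cH:6][cH:9][cH:4][cH:2]1`

Taken from left to right as drawn, the one reaction is a retro-Diels-Alder loss of carbon dioxide from the bicyclic adduct of a 2-pyrone and an alkyne and so is the other.

The methyl member and the chloro member start from one bicyclic skeleton: a six-membered carbon ring of C2, C3, C8, C6, C9 and C4, with a bridge of the carbonyl carbon C5 and the ring oxygen O10 spanning C8 and C4. The left-hand side of each reaction is this single molecule, with a methylsulfanyl group on C3. The right-hand side has two molecules, a substituted benzene and carbon dioxide. Two bonds are gone in both members: C8-C5 and C4-O10. No pair of atoms unbonded on the left-hand side is bonded on the right-hand side. O10-C5 rises to a double bond, and C5 and O10 make up the carbon dioxide. C8-C3, C8-C6, C4-C2 and C9-C4, single on the left-hand side, gain double-bond character in the benzene ring, which also takes up C3-C2 and C6-C9, drawn double on the left-hand side. The one group that is changed stands on C8: a methyl group in the methyl member, a chlorine atom in the chloro member. On the left-hand side it stands on an atom whose bond breaks, at one end of C8-C5. On the right-hand side it stands on the same atom, now a benzene ring carbon next to C3 and C6.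

The reaction energies compared are electronic ones, for the gas phase; the four numbers rest on the structures optimised at B3LYP-D3(BJ)/def2-SVP; one definition serves both members: right-hand side less left-hand side, taken between the separate, relaxed molecules of the two sides; reaction energies are ranked with their signs, the more negative being the lower, and not ranked at 1.0 kcal/mol or less apart. At B3LYP/def2-SVP, -51.9 kcal/mol is computed as the reaction energy of the methyl member, -56.1 kcal/mol as that of the chloro member; the chloro member's reaction energy is the lower of the two, by 4.2 kcal/mol. The reaction energies at B3LYP-D3(BJ)/def2-SVP are -45.5 kcal/mol (the methyl member) and -49.8 kcal/mol (the chloro member), so that the chloro member lies 4.3 kcal/mol lower. The difference, the chloro member's reaction energy less the methyl member's, is what a formal exchange would cost or give: the chloro member's reaction forwards together with the methyl member's backwards. The step from B3LYP/def2-SVP to B3LYP-D3(BJ)/def2-SVP changes the reaction energy of the methyl member by +6.4 kcal/mol and that of the chloro member by +6.3 kcal/mol; with its sign, the difference is -4.2 kcal/mol before and -4.3 kcal/mol after the change, 0.1 kcal/mol apart. For this class the count runs over 326 pairs, which draw on 245 reactions: a pair's difference changes by a median of 0.2 kcal/mol, against 5.8 kcal/mol for a reaction energy alone, both as sizes; in eight pairs out of ten the change is 0.4 kcal/mol or less; a lower member can be named at B3LYP/def2-SVP in 248 pairs: at B3LYP-D3(BJ)/def2-SVP the same member is lower in 236, the other in none, and the call is too close in 12; this pair is part of that count. If the pair is a new one of this class, the difference at B3LYP-D3(BJ)/def2-SVP can be put equal to the one at B3LYP/def2-SVP, a rule that is off by 0.4 kcal/mol or less eight times out of ten; of the 248 ranked pairs the ranking survives in 236; for a single reaction energy the median shift is 5.8 kcal/mol, two times the difference's 0.2 kcal/mol or more; the accuracy of either level is not what these counts test. This pair: a change of 0.1 kcal/mol in the difference, within the 0.4 kcal/mol that covers eight pairs in ten; the ranking is the same both times: the chloro member lies lower at B3LYP/def2-SVP and at B3LYP-D3(BJ)/def2-SVP.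

How often such an estimate holds was counted on some computed cases of the class; for further cases it may hold less often.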